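Ring as drawn: `C[C@@:6]1(c2ccccc2)[CH2:3][CH:2]=[N:8]1`. C6 carries a methyl group and a phenyl group and is also bonded to N8 and C3, so it has no hydrogen. C3 is a methylene between C6 and C2. C2 carries one hydrogen and a double bond to N8. Neither C3 nor C2 has any group besides hydrogen, so both substituents stand on the one ring carbon.

The whole step: `C[C@@:6]1(c2ccccc2)[CH2:3][CH:2]=[N:8]1>>C/[C:6](c1ccccc1)=[N:8]\[CH:2]=[CH2:3]`. C3-C6 breaks, and the four-membered ring becomes an open chain. N8-C6 rises to a double bond, C2-N8 drops to a single bond, and C3-C2 rises to a double bond. C6 keeps its methyl and phenyl groups.

The step drawn here, read from left to right, is a four-electron ring opening of a 1-azetine.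

Three things are open. How high is the saddle point between these two structures? Does that height stay put on the way from bare electronic energy through the thermal terms, or does each kind of energy give a different barrier? And where does the path end, measured from the ring?

One saddle point stands behind every barrier in these notes, and the kind of energy is what changes from line to line. Convention for everything below: unless something else is named, an energy here is an electronic energy at ωB97M-V/def2-TZVP on geometries from B3LYP-D3(BJ)/def2-SVP in the gas phase, and a barrier is counted from the reactant at its lowest located minimum.

Start with the bare electronic energy, where the calculation places the saddle point at a 35.3 kcal/mol barrier in electronic energy above the reactant at its lowest located minimum at ωB97M-V/def2-TZVP//B3LYP-D3(BJ)/def2-SVP in the gas phase. Zero-point energy is the next term, and with it the step has a 33.9 kcal/mol barrier in electronic energy with zero-point energy above the reactant at its lowest located minimum at ωB97M-V/def2-TZVP//B3LYP-D3(BJ)/def2-SVP in the gas phase. Enthalpy comes after that, and here the step has a 33.8 kcal/mol barrier in enthalpy above the reactant at its lowest located minimum at ωB97M-V/def2-TZVP//B3LYP-D3(BJ)/def2-SVP in the gas phase.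

The quantity in the exponential of a rate expression is the gap between the saddle point and the starting minimum with the thermal and entropy terms both counted. For this step the calculation arrives at a 34.0 kcal/mol barrier in free energy (harmonic, 1 atm) above the reactant at its lowest located minimum at ωB97M-V/def2-TZVP//B3LYP-D3(BJ)/def2-SVP in the gas phase. The treatment of low modes is the next switch, and that version of the climb comes out as a 34.0 kcal/mol barrier in free energy (low modes after Grimme, 1 atm) above the reactant at its lowest located minimum at ωB97M-V/def2-TZVP//B3LYP-D3(BJ)/def2-SVP in the gas phase. The final switch is the standard state, where the step has a 34.0 kcal/mol barrier in free energy (harmonic, 1 M) above the reactant at its lowest located minimum at ωB97M-V/def2-TZVP//B3LYP-D3(BJ)/def2-SVP in the gas phase and a 34.0 kcal/mol barrier in free energy (low modes after Grimme, 1 M) above the reactant at its lowest located minimum at ωB97M-V/def2-TZVP//B3LYP-D3(BJ)/def2-SVP in the gas phase.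

That leaves the far end of the path, the open chain. The step has a reaction energy of -5.4 kcal/mol in electronic energy between the minima at the two ends of the path at ωB97M-V/def2-TZVP//B3LYP-D3(BJ)/def2-SVP in the gas phase. It also has a reaction energy of -11.5 kcal/mol in electronic energy between the minima at the two ends of the path at B3LYP-D3(BJ)/def2-SVP in the gas phase.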